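`CC1(C=O)CC[C:4](=[O+:8][O-:3])CC1`

How high is the barrier of the step drawn below, when one saddle point can be quoted as several different numbers? The reacting atoms are C4, O8 and O3. C4 is a carbon of a six-membered carbon ring, and a ring methylene group stands on each side of it. O8 is double-bonded to C4 and carries the formal positive charge, while the terminal O3 carries the formal negative charge. The ring carbon opposite C4 bears a methyl group and an aldehyde group. The reaction as drawn is `CC1(C=O)CC[C:4](=[O+:8][O-:3])CC1>>CC1(C=O)CC[C:4]2(CC1)[O:8][O:3]2`. The new bond C4-O3 forms, a three-membered ring of C4, O8 and O3 closes, and C4-O8 drops to a single bond. As drawn, from left to right, this step is a closure of a carbonyl oxide to a dioxirane.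

How high does the saddle point stand? What happens to that number as the kind of energy changes? From which starting point is it counted, and where does the step lead?

What follows is electronic energy at ωB97M-V/def2-TZVP on geometries from B3LYP-D3(BJ)/def2-SVP in the gas phase, with each barrier counted from the reactant at its lowest located minimum, wherever nothing else is named. The bare electronic energy comes first, and the calculation gives a barrier of 19.1 kcal/mol at ωB97M-V/def2-TZVP//B3LYP-D3(BJ)/def2-SVP in the gas phase, in electronic energy, above the reactant at its lowest located minimum. The zero-point term enters next, with a barrier of 18.2 kcal/mol at ωB97M-V/def2-TZVP//B3LYP-D3(BJ)/def2-SVP in the gas phase, in electronic energy with zero-point energy, above the reactant at its lowest located minimum. Enthalpy is the following kind, with a barrier of 17.9 kcal/mol at ωB97M-V/def2-TZVP//B3LYP-D3(BJ)/def2-SVP in the gas phase, in enthalpy, above the reactant at its lowest located minimum.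

The next quantity is the one that enters the rate constant of a step. The harmonic treatment comes to a barrier of 18.7 kcal/mol at ωB97M-V/def2-TZVP//B3LYP-D3(BJ)/def2-SVP in the gas phase, in free energy (harmonic, 1 atm), above the reactant at its lowest located minimum. Under the other standard state, this treatment yields a barrier of 18.7 kcal/mol at ωB97M-V/def2-TZVP//B3LYP-D3(BJ)/def2-SVP in the gas phase, in free energy (harmonic, 1 M), above the reactant at its lowest located minimum. The treatment of low modes enters with a barrier of 18.5 kcal/mol at ωB97M-V/def2-TZVP//B3LYP-D3(BJ)/def2-SVP in the gas phase, in free energy (low modes after Grimme, 1 atm), above the reactant at its lowest located minimum. Its counterpart under the other standard state is a barrier of 18.5 kcal/mol at ωB97M-V/def2-TZVP//B3LYP-D3(BJ)/def2-SVP in the gas phase, in free energy (low modes after Grimme, 1 M), above the reactant at its lowest located minimum.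

One molecule enters the step. The minimum at the reactant end of the path is a starting point of its own, and from it the calculation finds a barrier of 19.1 kcal/mol at ωB97M-V/def2-TZVP//B3LYP-D3(BJ)/def2-SVP in the gas phase, in electronic energy, above the minimum at the reactant end of the path.

The step has a -25.8 kcal/mol reaction energy at ωB97M-V/def2-TZVP//B3LYP-D3(BJ)/def2-SVP in the gas phase, in electronic energy, between the minima at the two ends of the path. The path also shows a -21.0 kcal/mol reaction energy at B3LYP-D3(BJ)/def2-SVP in the gas phase, in electronic energy, between the minima at the two ends of the path.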